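The bonds that have to be made and broken are named by the atom labels of the drawn reaction, `C=C/[CH:8]=[N+:9](/C)[O-:1].C[N:6]=[CH2:3]>>C=C[C@H:8]1[N:9](C)[O:1][CH2:3][N:6]1C`. As drawn, from left to right, this step is a 1,3-dipolar cycloaddition of a nitrone to an imine. Two bonds form: C8-N6 and O1-C3. As drawn, no atom leaves either molecule and nothing is broken outright. C8-N9 drops to a single bond, and N6-C3 drops to a single bond. N9-O1 is drawn as a single bond on both sides of the arrow.

The nitrone brings a chain of three reacting atoms, C8, N9 and O1. C8 bears one hydrogen and a vinyl group; the double bond of that group carries no label and is drawn unchanged in the product. N9 bears a methyl group and the formal positive charge, and O1 bears the formal negative charge and no other substituent. The imine brings two reacting atoms, C3 and N6. C3 is a methylene end with its two hydrogens, and N6 bears a methyl group. The nitrogen of the imine is thus joined to C8, and its carbon to O1. At the saddle point the reacting atoms form a ring of five atoms, and the shape is endo.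

The product is a neutral five-membered ring holding two nitrogens and one oxygen. C8 is now a stereocentre, drawn in one configuration, with its hydrogen, its vinyl group and bonds to both ring nitrogens, and C3 now lies between O1 and N6.

Electronic energies in the gas phase, barriers from the separated molecules; both levels on geometries from B3LYP-D3(BJ)/def2-SVP. This step's barrier is 12.0 kcal/mol at B3LYP-D3(BJ)/def2-SVP and 16.7 kcal/mol at B3LYP-D3(BJ)/def2-TZVP: it moves by +4.7 kcal/mol. That move has a median of +5.0 kcal/mol in its class (47 steps computed alike) and runs from +4.0 kcal/mol to +6.0 kcal/mol in eight of ten: this step lies inside that span. For a next step of this class computed alike: add the class's median to the barrier at B3LYP-D3(BJ)/def2-SVP and allow for 1.0 kcal/mol: in eight of ten or more of these steps the sum lay that near the barrier at B3LYP-D3(BJ)/def2-TZVP. This step's own sum, 17.0 kcal/mol, misses its barrier at B3LYP-D3(BJ)/def2-TZVP by 0.3 kcal/mol: within the allowance; taken as it is, the barrier at B3LYP-D3(BJ)/def2-SVP misses that at B3LYP-D3(BJ)/def2-TZVP by 4.7 kcal/mol; this step is itself among the 47 steps counted.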